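Which molecule hands electrons to which in `C[C:8](C)=[O+:3][O-:9].CC(C)CC[SH:7]>>CC(C)CC[S:7][C:8](C)(C)[O:3][OH:9]`, and how does the hydrogen get across?

Let us begin with the frontier orbitals, and for that the two molecules need their names: partner A is `C[C:8](C)=[O+:3][O-:9]`, which bears O3, C8 and O9, and partner B is `CC(C)CC[SH:7]`, which bears H7 and S7. Partner A has the HOMO of partner A at -6.0 eV at B3LYP-D3(BJ)/def2-SVP and the LUMO of partner A at -1.6 eV at B3LYP-D3(BJ)/def2-SVP. Partner B has the HOMO of partner B at -6.3 eV at B3LYP-D3(BJ)/def2-SVP and the LUMO of partner B at 0.8 eV at B3LYP-D3(BJ)/def2-SVP. Which filled orbital lies closer to the empty orbital across the way? The gap from the HOMO of partner A to the LUMO of partner B at B3LYP-D3(BJ)/def2-SVP, 6.8 eV, is larger than the gap from the HOMO of partner B to the LUMO of partner A at B3LYP-D3(BJ)/def2-SVP, 4.7 eV.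

Keep that in mind and turn to the drawing. As drawn, from left to right, this step is an addition of the S-H bond of a single thiol molecule across a carbonyl oxide, computed in the gas phase. In partner A, C8 carries two methyl groups and is drawn doubly bonded to O3, which has the positive formal charge, while O9 at the end has the negative one. Partner B has a branched chain of five carbons on S7, and S7 holds H7. Going across the arrow, C8-S7 forms, O9-H7 forms and S7-H7 breaks. C8-O3 drops to a single bond, and the formal charges are gone from the product. Three questions are open now. How far has each bond come at the transition state? Does H7 leave S7 and reach O9 in one movement, or does one end run ahead? And what does it cost to bend each partner into shape?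

Charges are IAO charges and bond orders are Wiberg bond orders in the IAO basis, at B3LYP-D3(BJ)/def2-SVP. The saddle point has lengths of 2.64 Å for C8-S7 and 1.53 Å for O9-H7 and 1.47 Å for S7-H7 at the transition state. For comparison, the ends of the path have S7-H7 measuring 1.37 Å at the reactant end of the path and O9-H7 measuring 0.98 Å at the product end of the path, along with C8-S7 measuring 1.87 Å. Now the progress of each bond. C8-S7 has covered 26% of the way to its product bond order at the transition state. O9-H7 has covered 24% of the way to its product bond order, and S7-H7 has covered 22% of the way to its product bond order. The three forming and breaking bonds have made 24% of their change in bond order on average, and the saddle point is early. The drawn double bond to O3 shows a bond order of 1.38 for C8-O3 at the transition state.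

What about the hydrogen? At the transition state, O9-H7 and S7-H7 are about equally far along, and along the path O9-H7 and S7-H7 change together. The motion across the saddle tells the same part of the story through a single imaginary frequency of 361i cm-1, and of the stretching of the three forming and breaking bonds in the imaginary mode, O9-H7 makes up 72%. The path has a single stage.

Back to your question on electrons: where does the charge go? Partner B has given up 0.03 e of charge at the transition state, and partner A has taken up 0.03 e of charge at the transition state.

Now for the energies. The level is ωB97X-D/def2-SVP//B3LYP-D3(BJ)/def2-SVP in the gas phase, the energies are given in free energy (low modes after Grimme, 1 atm) and a barrier is counted from the complex of the two partners, unless something else is named. What does the bending cost each partner? The electronic distortion energy of partner B at B3LYP-D3(BJ)/def2-SVP in the gas phase, 3.6 kcal/mol, is smaller than that of partner A, 10.1 kcal/mol. Once bent, the two meet with an electronic interaction energy of -22.4 kcal/mol between the two distorted partners at the transition state at B3LYP-D3(BJ)/def2-SVP in the gas phase.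

How high is the pass, and where does it lead? The climb comes out as a 6.1 kcal/mol barrier above the complex of the two partners, in free energy (low modes after Grimme, 1 atm) at ωB97X-D/def2-SVP//B3LYP-D3(BJ)/def2-SVP in the gas phase. The step closes with a -28.1 kcal/mol reaction energy between the minima at the two ends of the path, in free energy (low modes after Grimme, 1 atm) at ωB97X-D/def2-SVP//B3LYP-D3(BJ)/def2-SVP in the gas phase.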